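The forecaster saw only a drawing: `N[C:1](N)=[C:7]([NH2:9])[C:2]1(N)CC1>>N[C:1](N)([C-:7]=[NH2+:9])[C:2]1(N)CC1`. It thought of a carbon sliding across a double bond.

I check that against the drawing myself, one atom at a time. C2 is a ring carbon of a cyclopropane and carries an amino group. On the left, C2 is bonded to C7. C7 is double-bonded to C1, and C1 carries two amino groups. C7 also carries N9, an amino nitrogen. On the right, C2 is bonded to C1. C7 has two neighbours and a formal negative charge, and N9 carries a formal positive charge. So C2-C1 forms and C2-C7 breaks. C7-C1 drops to a single bond, and C7-N9 rises to a double bond. The cyclopropane stays closed as drawn. I commit to that reading.

Now the forecaster's chain of thought. The forecaster reasoned that C2 would have to move as an anion-like fragment. It argued that C1 would already be electron rich from its two amino groups, which is probably mistaken, since they push electron density mainly onto the far carbon, C7. From that premise, it reasoned that no cationic pull at C1 would invite the shift. The forecaster mistook the reactant, which has amino donors but no acceptor, for a stabilised push-pull alkene, and judged that this alkene would give way to a carbene-like centre. It concluded that the step should be strongly endothermic. It expected a costly barrier from these burdens. It expected the transition state to be late, with C2 closer to its destination than to its origin. It pictured the new C2-C1 bond as already fairly short. It expected the breaking C2-C7 bond to be stretched well beyond a normal single bond.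

I leave the expectations there and go to the numbers, one at a time. The level is B3LYP-D3(BJ)/def2-SVP in the gas phase and the energies are given in electronic energy, unless something else is named; a barrier is counted from the minimum at the reactant end of the path. The path has a single stage. The climb comes out as a 63.9 kcal/mol barrier in electronic energy above the minimum at the reactant end of the path at B3LYP-D3(BJ)/def2-SVP in the gas phase. The blind forecast of 55.0 kcal/mol for the barrier in electronic energy above the minimum at the reactant end of the path at B3LYP-D3(BJ)/def2-SVP in the gas phase was 8.9 kcal/mol too low. Next comes a 39.0 kcal/mol reaction energy in electronic energy between the minima at the two ends of the path at B3LYP-D3(BJ)/def2-SVP in the gas phase.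

The geometry is my next stop, and I begin with the bond that breaks. The optimised structures have C2-C7 at 1.51 Å at the reactant end of the path and C2-C7 at 1.99 Å at the transition state. The forecast of 2.15 Å for C2-C7 was 0.16 Å too long.

The new bond needs the same check. Here the calculation has C2-C1 at 1.55 Å at the product end of the path and C2-C1 at 1.94 Å at the transition state. The forecast of 1.80 Å for C2-C1 was 0.14 Å too short, which counts as a hit. Side by side, C2-C1 at the transition state, 1.94 Å, is shorter than C2-C7, 1.99 Å.

Lengths are done, and I move to the bonding. The bond orders are of Wiberg's kind, in the IAO basis and the charges are IAO charges. On C7 the calculation has a charge of -0.10 e on C7 at the reactant end of the path and a charge of -0.23 e on C7 at the transition state. The two bonds to C2 show C2-C1 with a bond order of 0.44 and C2-C7 with a bond order of 0.37. The two bonds that only change order show C7-N9 with a bond order of 1.33 and C7-C1 with a bond order of 1.19.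

How far has each bond come? C2-C1 has covered 48% of the way to its product bond order. C2-C7 has covered 64% of the way to its product bond order. The two forming and breaking bonds have made 56% of their change in bond order on average. The same structure has a synchronicity of 0.85 at the transition state.

One question remains, the position of the saddle point along the path. The blind forecast that the transition state would be late does not hold: the transition state is central.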